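`CC(C)(C)C[C@:2]1([O:3]C)[N:9]=[N:8]1`

A methoxy group and a neopentyl group both sit on C2, the one ring carbon of the diazirine, and the step as drawn is `CC(C)(C)C[C@:2]1([O:3]C)[N:9]=[N:8]1>>CC(C)(C)C[C:2][O:3]C.[N:9]#[N:8]`. As drawn, from left to right, this step is a loss of dinitrogen from a diazirine to a carbene.

The ring of the starting molecule, `C[O:3][C:2]1(CC(C)(C)C)[N:9]=[N:8]1`, has three atoms: C2, N8 and N9. C2 is bonded to both nitrogens, and those two nitrogens are joined to each other by a double bond. Neither nitrogen carries a substituent. Outside the ring, C2 holds O3, and O3 carries a methyl group. The other group on C2 begins with a methylene carbon, and the next carbon along bears three methyl groups. The product side has two molecules. One is the carbene `C[O:3][C:2]CC(C)(C)C`, in which C2 has two neighbours, O3 and the methylene carbon, with no hydrogen on it and no formal charge drawn. C2-N9 and C2-N8 break, and no new bond links atoms that stood apart on the left. The other product is dinitrogen, `[N:9]#[N:8]`, made up of N8 and N9 with a triple bond drawn between them.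

All energies are electronic energies in the gas phase; one set of geometries, optimised at B3LYP-D3(BJ)/def2-SVP, serves both levels; by reaction energy is meant the difference between the separate, relaxed molecules of the two sides. At B3LYP-D3(BJ)/def2-SVP this step's reaction energy is 3.8 kcal/mol; at B3LYP-D3(BJ)/def2-TZVP it is -4.6 kcal/mol; the shift is -8.4 kcal/mol; so the reaction energy changes sign with the level. Over 107 counted steps of this class, the shift has a median of -7.9 kcal/mol, eight of ten from -8.5 kcal/mol to -7.2 kcal/mol; this step, one of those counted, lies inside that span. With a further step of this class in hand, the estimate of the reaction energy at B3LYP-D3(BJ)/def2-TZVP is the value at B3LYP-D3(BJ)/def2-SVP less 7.9 kcal/mol, give or take 0.7 kcal/mol, as far as that span reaches from the median; the margin tells how well the one level can stand in for the other in this class, not how accurate either is. This step by the rule: 3.8 kcal/mol less 7.9 kcal/mol comes to -4.1 kcal/mol; the value computed at B3LYP-D3(BJ)/def2-TZVP is -4.6 kcal/mol; the difference, 0.5 kcal/mol, is inside the margin.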